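How high is the barrier for the aryl ring of this compound to swing through the plane of the ring pair it sits on? Here is the drawing: `O(c1[cH:5][c:8]([c:6]([O:4]C)cc1)-[c:1]1[c:2](n2cc(sc2[n:9]1)C)C1C(=C(C)NC(C)=[C:7]1C(=O)OCC)C(OCC)=O)C`. The bond to watch is C1-C8, which ties a benzene ring with two methoxy groups to a fused pair of five-membered rings. C1, C2 and N9 lie in the imidazole half of that pair, and the sulfur half carries one methyl group. C2 holds a dihydropyridine ring through its saturated carbon, and C7 stands beside that carbon with an ethyl ester on it. The ring has a second ethyl ester, and two methyl groups flank its nitrogen. No bond forms or breaks: this is a turn around the bond between two aromatic rings, through the flat form. Around C1-C8, C6 bears a methoxy group, C5 bears a hydrogen, C2 bears a branched alkyl carbon and N9 is bare. Behind the geometries and energies stands OrbMol v2 (a neural network potential). Going through the plane brings C2 past C5 and N9 past C6.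

The forecaster judged this passage the cheaper of the two, reasoning that the opposite one would press the methoxy group into the dihydropyridine. The main cost, in that view, was H5 pushing against the ring on C2, whose saturated carbon could turn its single hydrogen toward H5 and leave the ester-bearing flanks above and below. That left a hydrogen-hydrogen clash and some contact with C7 and its ester, which the exocyclic bonds could ease by splaying outward. A second, moderate cost came from electrostatic repulsion between the lone pairs of O4 and N9, while the methoxy methyl stayed turned away and added little. Conjugation between the electron-rich aryl ring and the imidazole was taken to repay only a small part of these costs. At the start, the forecaster reasoned, crowding at C2 held the rings well out of plane, perhaps with the aryl face lying against an ester-bearing flank. The forecast settled on a moderate barrier, counting in some loss of that contact.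

Start with the energy. Counting starts at the starting minimum, in gas-phase electronic energy. The computation shows a saddle point 11.8 kcal/mol above the start. The path began from one starting conformer. On the barrier the forecaster gave 8.0 kcal/mol, which is 3.8 kcal/mol too low. The end minus the start comes to 0.5 kcal/mol, and the two count as level. Now the shape. At the top of the barrier the angle between the two ring planes comes to 1°; it is about 85° in the starting form and about 85° in the final form. The guess for the twist at the start, 55°, lay about 30° too narrow. The torsion angle C2-C1-C8-C6 is 179° at the top of the barrier. Next come the two edges of the passing rings. At the top of the barrier, where C2 meets C5, C7···H5 is down to 2.42 Å. At the top of the barrier, where N9 meets C6, N9···O4 is down to 2.63 Å. The passage with C2 facing C6 was not computed. Last, look at the bonds around the turning ring. The angle C1-C8-C6 runs from 120° through 124° at the top of the barrier to 119°. C1-C8 is 1.48 Å at all three points. The potential stands in for ωB97M-V/def2-TZVPD.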